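The bonds that have to be made and broken, named by the atom labels of `CC[C:6](CCC#N)([CH2:2]C)[S@@:1](C)=[O:5]>>CC/[C:6](CCC#N)=[CH:2]/C.C[S:1][OH:5]`, are H2-O5, which forms, and H2-C2 and C6-S1, which break. The step drawn here, read from left to right, is a sulfoxide syn elimination. The reactant is a sulfoxide whose sulfur, S1, carries a methyl group and O5 and is drawn with a defined configuration. Its third partner, C6, holds no hydrogen: it bears an ethyl group, a second ethyl group that contains C2, and a chain of two methylene groups ending in the cyano group. C2 is the methylene carbon of that second ethyl group, and H2 is one of its two hydrogens. One product is the alkene, in which C2-C6 rises to a double bond. There C2 bears a methyl group and one hydrogen, C6 bears an ethyl group and the chain with the cyano group, and the drawing places the methyl group on C2 trans to the ethyl group on C6. The other product is methanesulfenic acid, with O5 singly bonded to S1 and carrying H2. A barrier is counted from the reactant at its lowest located minimum; barriers are told in electronic energy, at B3LYP-D3(BJ)/def2-SVP; a solvent model enters by single points alone, on the geometries optimised in the gas phase. This step has a barrier of 21.9 kcal/mol in the gas phase and one of 23.7 kcal/mol in a conductor-like polarizable continuum model of acetonitrile: the change of medium shifts the barrier by +1.8 kcal/mol. With 127 steps of this class counted, the median of the shifts is +2.0 kcal/mol, and +0.8 kcal/mol to +3.0 kcal/mol is the span of eight in ten; this step is not one of the counted; it lies within that span. Where a further step of this class comes in, add 2.0 kcal/mol to its barrier in the gas phase to estimate the one in the conductor-like model of acetonitrile; the margin on that is 1.2 kcal/mol, the farthest that the span runs from its median; the margin tells how well the one medium's barrier can stand in for the other's, nothing on the continuum model's accuracy; at 1.2 kcal/mol the margin is over half of the median's 2.0 kcal/mol: the rule says which way the barrier shifts rather than how far. Carried out on this step, the rule gives 21.9 kcal/mol plus 2.0 kcal/mol, that is 23.9 kcal/mol, and the calculation in the conductor-like model of acetonitrile has 23.7 kcal/mol; the two lie 0.2 kcal/mol apart, inside the margin; with nothing added the gap would be 1.8 kcal/mol. This step's gas-phase barrier is better taken from ωB97M-V/def2-TZVP, which on the same geometries gives 34.6 kcal/mol.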